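Which bonds change in the step `CN(C)C(=O)[C:9]1=[C:4](C)[C:1](=[O:8])[C:10](=[O:2])[O:5]1>>CN(C)C(=O)[C:9]([C:4](C)=[C:1]=[O:8])=[O:5].[C-:10]#[O+:2]`, and what barrier does the calculation give for it?

A dimethylamide group sits on C9 and a methyl group on C4, the two carbons joined by the ring double bond C4-C9. C9 also carries the ring oxygen O5. C4 is bonded to the ketone carbon C1, which bears O8. C10 links C1 to O5 and bears the carbonyl oxygen O2. These five ring atoms, C9, C4, C1, C10 and O5, make a five-membered ring. As drawn, from left to right, this step is a loss of carbon monoxide from a furan-2,3-dione to an alpha-oxoketene.

Two bonds break, O5-C10 and C10-C1, and the ring is open in the larger product. C10 and O2 make up the carbon monoxide, drawn with a triple bond, a formal negative charge on C10 and a formal positive charge on O2. O5-C9 rises to a double bond, giving a ketone carbon at C9 that still bears the dimethylamide group. C4-C9 drops to a single bond. C1-C4 rises to a double bond, and C1 now has double bonds to both C4 and O8.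

Barriers are told in electronic energy, at B3LYP-D3(BJ)/def2-SVP; as its zero a barrier has the reactant at its lowest located minimum; the structures are the gas-phase ones throughout, and a solvent model is laid on them in single-point calculations. This step has a barrier of 32.2 kcal/mol in a conductor-like polarizable continuum model of acetonitrile and one of 33.5 kcal/mol in the SMD (solvation model based on density) continuum model of acetonitrile, and the shift is +1.3 kcal/mol. In the class as counted, 368 steps, a median shift of +1.2 kcal/mol is found, and a span of +0.9 kcal/mol to +1.5 kcal/mol for eight of ten; this step, itself counted, lies within that span. When a further step of the class is taken up, the estimate of the barrier in the SMD model of acetonitrile is the value in the conductor-like model of acetonitrile plus 1.2 kcal/mol, in most cases within 0.3 kcal/mol, the span's greatest distance from the median; the margin is on the shift alone, not on how true either model is. On the present step 32.2 kcal/mol plus 1.2 kcal/mol comes out at 33.4 kcal/mol; in the SMD model of acetonitrile the calculation finds 33.5 kcal/mol; the two lie 0.1 kcal/mol apart, inside the margin; the barrier in the conductor-like model of acetonitrile, left as it is, lies 1.3 kcal/mol from the value computed in the SMD model of acetonitrile.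

How often such an estimate holds was counted on some computed cases of the class; for further cases it may hold less often.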